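The ring of atoms in which the bonds change is what you look for in this reaction: `Fc1cccc([N:9]=[N+:4]=[N-:1])c1.C[C:6]#[C:7]Br>>C[c:6]1[n:1][n:4][n:9](-c2cccc(F)c2)[c:7]1Br`. As drawn, from left to right, this step is a 1,3-dipolar cycloaddition of an azide to an alkyne. Which atoms make up that ring? At the saddle point the reacting atoms form a ring of five atoms, three from the azide and two from the alkyne: N9, N4 and N1, then C6 and C7.

What is the azide partner? It is `[N-:1]=[N+:4]=[N:9]c1cccc(F)c1`, a benzene ring with the azide chain on one carbon and a fluorine on a carbon meta to it. N9 is the nitrogen bonded to the benzene ring, N4 is the central nitrogen with the formal plus charge, and N1 is the terminal nitrogen with the formal minus charge.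

And the alkyne partner? It is `C[C:6]#[C:7]Br`, a chain of three carbons with a bromine at one end. C6 bears the methyl group, C7 bears the bromine, and C7-C6 is the triple bond.

Which bonds must form? You count two. N9-C7 forms between the nitrogen on the benzene ring and the carbon with the bromine. N1-C6 forms between the terminal nitrogen and the carbon with the methyl group. What happens to the bonds already there? N9-N4 drops to a single bond, and C7-C6, a triple bond in the alkyne, becomes a ring bond. The carbon-fluorine bond, the carbon-bromine bond and the methyl group appear unchanged on both sides of the drawing, and every atom of both molecules stands in the product.

The product, `C[c:6]1[n:1][n:4][n:9](-c2cccc(F)c2)[c:7]1Br`, holds one new ring of five atoms, three nitrogens in a row and two carbons. Its N9 bears the fluorinated benzene ring, its C6 the methyl group and its C7 the bromine, and the formal charges of the azide are gone.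

B3LYP-D3(BJ)/def2-SVP for energies, geometries and harmonic frequencies alike, ideal gases at 298.15 K and 1 atm each; in this class two molecules meet at the saddle point, and barriers count from the separated molecules. A Gibbs free energy of activation adds to the electronic barrier the changes in zero-point energy, thermal enthalpy and, times minus the temperature, entropy. A correction of +11.8 kcal/mol leads from 15.6 kcal/mol in electronic energy to 27.4 kcal/mol in free energy. The entropy term alone comes to +11.6 kcal/mol: at the saddle point two molecules move as one unit, and free motion has turned into vibration. Four in five of 132 counted reactions of the class show a correction from +11.5 kcal/mol to +14.1 kcal/mol, median +12.4 kcal/mol; here it lies inside that range. What to try on a further reaction of the class: add 12.4 kcal/mol, allow a margin of 1.7 kcal/mol; at least four cases in five stayed inside that. This reaction's own sum, 28.0 kcal/mol, misses the computed 27.4 kcal/mol by 0.6 kcal/mol: inside the margin.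

How often such an estimate holds was counted on some computed cases of the class; for further cases it may hold less often.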